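The drawing `C[N+:5](=[CH2:9])[N-:8]C(=O)C(F)(F)F.Br[C:6]#[CH:2]>>C[N:5]1[CH2:9][CH:2]=[C:6](Br)[N:8]1C(=O)C(F)(F)F` puts a trifluoroacetyl group on N8 and a bromine atom on C6. As drawn, from left to right, this step is a 1,3-dipolar cycloaddition of an azomethine imine to an alkyne. The azomethine imine `[CH2:9]=[N+:5](C)[N-:8]C(=O)C(F)(F)F` is a three-atom chain of C9, N5 and N8: C9 is a methylene end doubly bonded to N5, N5 bears a methyl group and the formal positive charge, and N8 bears the formal negative charge next to the carbonyl carbon of its acyl group. The alkyne `[CH:2]#[C:6]Br` is a bromoalkyne in which C2 carries one hydrogen. Two bonds form, at the ends of the chain: C9-C2 joins the methylene end to the hydrogen-bearing alkyne carbon, and N8-C6 joins the acylated nitrogen to the bromine-bearing carbon. C9-N5 drops to a single bond, and C2-C6 drops from a triple to a double bond. Both formal charges are gone in the product `C[N:5]1[CH2:9][CH:2]=[C:6](Br)[N:8]1C(=O)C(F)(F)F`, a five-membered ring of N5, C9, C2, C6 and N8. One level serves throughout, B3LYP-D3(BJ)/def2-SVP, and the energies are electronic; nothing was optimised in a solvent model: the gas-phase geometries are kept, and the energy in such a model is computed on them as they are; the zero of every barrier is the separated molecules. For this step the calculation gives a barrier of 9.5 kcal/mol in a conductor-like polarizable continuum model of acetonitrile and of 8.4 kcal/mol in the SMD (solvation model based on density) continuum model of acetonitrile, a shift of -1.1 kcal/mol with the change of model. With 207 steps of this class counted, the barrier shifts by a median of -0.7 kcal/mol, in eight of ten steps by -1.3 kcal/mol to -0.3 kcal/mol; this step belongs to those counted and lies within that span. Where a further step of this class comes in, the class's rule gives that step's barrier in the SMD model of acetonitrile as the one in the conductor-like model of acetonitrile less 0.7 kcal/mol, in most cases within 0.6 kcal/mol (so far does the span reach from its median); what the margin covers is the shift's spread among the counted steps, not a model's error; the margin of this class is larger than half of its median shift (0.6 kcal/mol against 0.7 kcal/mol): in eight of ten counted steps the barrier shifts the same way, by -1.3 kcal/mol at one end and -0.3 kcal/mol at the other. Taking this step as the case, 9.5 kcal/mol less 0.7 kcal/mol is 8.8 kcal/mol; the barrier computed in the SMD model of acetonitrile is 8.4 kcal/mol; the gap, 0.4 kcal/mol, lies inside the margin; with nothing taken off the gap would be 1.1 kcal/mol.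

How often such an estimate holds was counted on some computed cases of the class; for further cases it may hold less often.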